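In the reaction `O=C[C:7]1=[C:3](c2ccccc2)[C@@H:5]2CC[C@H:6]1[C:8]2=[O:9]>>O=C[C:7]1=[CH:6]CC[CH:5]=[C:3]1c1ccccc1.[C-:8]#[O+:9]`, C5-C8 and C6-C8 have to break, and both of these bonds tie the carbonyl carbon C8 to the ring. No two atoms that were apart are joined. What has to be made is bond order between atoms already linked: C5-C3 rises to a double bond, C7-C6 rises to a double bond, and C8-O9 rises to the triple bond of carbon monoxide, while C3-C7 drops to a single bond.

The step drawn here, read from left to right, is a cheletropic loss of carbon monoxide from a cyclic ketone to a diene.

The reactant is a bicyclic ketone. Its six-membered ring carries a bridge of one carbon, and that bridge is the carbonyl group. In the drawing, C8 holds O9 and is bonded to C5 and C6, the two bridgeheads. C5 is bonded to C3, which bears the phenyl group. C6 is bonded to C7, which bears the aldehyde group. The remaining two ring atoms are methylene carbons, and they link C5 to C6 in both the reactant and the diene. The phenyl group and the aldehyde group stay on C3 and C7 in the diene, whose double bonds are drawn between C5 and C3 and between C7 and C6. The other product is carbon monoxide, drawn with a negative formal charge on C8 and a positive one on O9. The two bridgeheads differ as drawn: one stands next to the carbon with the phenyl group, the other next to the carbon with the aldehyde group.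

That leaves several things open. Where on the path does the transition state lie, and how high is it? Do C5-C8 and C6-C8 break together or one after the other? Is there any stop on the way between the reactant and the two products? And how does the energy at the product end compare with that of the reactant?

The path can now be followed from the reactant end. Unless something else is named, an energy here is an electronic energy at B3LYP-D3(BJ)/def2-SVP in the gas phase, and a barrier is counted from the minimum at the reactant end of the path. The charges are IAO charges and the bond orders are of Wiberg's kind, in the IAO basis.

The place to look is C8 and the two links that hold it to C5 and C6. In the calculation, at 3% of the stretch of the path in which the bonds change the electronic energy at B3LYP-D3(BJ)/def2-SVP in the gas phase is 10.0 kcal/mol above the minimum at the reactant end of the path, with C5-C8 at 1.67 Å (bond order 0.81), C6-C8 at 1.56 Å (0.90).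

Each of the two bonds to C8 can now be followed on its own. C5-C8 is half changed at 40% of the stretch of the path in which the bonds change, and C6-C8 is half changed at 52% of that stretch.

Next comes the saddle point, and with it the place of the transition state in the stretch. The transition state comes at 54% of that stretch. In the structure at that saddle point, at 54% of the stretch of the path in which the bonds change the electronic energy at B3LYP-D3(BJ)/def2-SVP in the gas phase is 35.4 kcal/mol above the minimum at the reactant end of the path, with C5-C8 at 2.24 Å (bond order 0.31), C6-C8 at 2.03 Å (0.44). The calculation gives the step a barrier of 35.4 kcal/mol in electronic energy above the minimum at the reactant end of the path at B3LYP-D3(BJ)/def2-SVP in the gas phase. Beside it stands a barrier of 37.9 kcal/mol in electronic energy above the minimum at the reactant end of the path at ωB97M-V/def2-TZVP//B3LYP-D3(BJ)/def2-SVP in the gas phase. Judged by how far the bond changes have come, the transition state is central. As for a stop on the way, the path runs in one stage.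

Past the saddle point, the thing to look at is what is left of the two bonds to C8. On the computed path, at 75% of the stretch of the path in which the bonds change the electronic energy at B3LYP-D3(BJ)/def2-SVP in the gas phase is 30.3 kcal/mol above the minimum at the reactant end of the path, with C5-C8 at 2.45 Å (bond order 0.13), C6-C8 at 2.30 Å (0.18). At 75% of that stretch the path is not yet at its end: the energy there lies 19.4 kcal/mol above the minimum at the product end of the path. The step comes with a 10.9 kcal/mol reaction energy in electronic energy between the minima at the two ends of the path at B3LYP-D3(BJ)/def2-SVP in the gas phase.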